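On the drawing `CS[C:8]([O:1][CH2:4][C:7](c1ccncc1)=[CH2:2])=[S:3]>>CS[C:8](=[O:1])[S:3][CH2:2][C:7](c1ccncc1)=[CH2:4]`, the groups around the reacting atoms can be read off directly. In the reactant, C8 is a thiocarbonyl carbon: it carries a methylthio group, a double bond to S3 and a single bond to O1. O1 leads on to C4, a methylene carbon, and C4 is joined to C7. C7 is the middle carbon of the allyl part, and it bears a pyridine ring, attached through the ring carbon opposite the ring nitrogen. C2, the other end of the allyl part, is a methylene end held to C7 by a double bond. The reacting atoms form a ring of six atoms. Across this ring, S3-C2 forms and O1-C4 breaks. In the same step, C8-O1 rises to a double bond and S3-C8 drops to a single bond, while C4-C7 rises to a double bond and C7-C2 drops to a single bond. In the product, C8 is a carbonyl carbon between two sulfur atoms, S3 bears C2 as a methylene carbon, and C4 is the new methylene end.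

As drawn, this reaction is a [3,3] rearrangement of an O-allylic thiono compound to the S-allylic thiolo compound, drawn as one step; a card (a summary in numbers, counted over reactions of one class) of that class is counted over 31 such reactions that we have computed ourselves; all of them start from an O-allylic S-methyl xanthate, N,N-dimethylthionocarbamate, O-methyl thionocarbonate or thionoacetate whose allyl part bears one group, an aromatic ring, on the middle carbon, an O-allyl S-aryl xanthate, or an O-allyl thionoester with an aromatic ring on the thiocarbonyl carbon; for each the path counted is the one that passes through a boat-shaped saddle point. At ωB97M-V/def2-TZVP//B3LYP-D3(BJ)/def2-SVP in the gas phase, all energies are electronic; a barrier counts from the minimum at the reactant end of the path. The card's median barrier is 29.6 kcal/mol, and eight of ten of its barriers lie between 27.4 kcal/mol and 32.3 kcal/mol. With each member left out in turn, the median of the others misses its barrier by 1.4 kcal/mol on the mean and comes within two kcal/mol for 61% of them. Left out in its turn, this reaction is given 29.5 kcal/mol. Computed for this reaction itself, the barrier is 29.7 kcal/mol. Held against the range that eight in ten of the card's barriers fill, this barrier lies inside it. 0.2 kcal/mol too low: so the estimate came out, a miss smaller than the card's mean error of 1.4 kcal/mol. At the saddle point, S3-C2 measures 2.49 Å to 2.61 Å in eight of ten of the card's reactions, 2.55 Å by the card's estimate and 2.53 Å in the calculation; O1-C4 measures 1.84 Å to 1.91 Å in eight of ten of the card's reactions, 1.89 Å by the card's estimate and 1.87 Å in the calculation.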